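On seeing the two structures, the forecaster thought of a ring closure in which a three-atom unit adds across a terminal double bond. What can be read off the drawing is simple enough. Partner A is `C=CC[N+:4](=[CH2:6])[O-:1]`, which bears O1, N4 and C6, and partner B is `[CH2:9]=[CH:2]COC`, which bears C2 and C9. In partner A the oxygen carries a formal negative charge and the nitrogen a formal positive one, with a methylene group double-bonded to that nitrogen and an allyl group as its third substituent. In partner B the double bond sits at the end of the chain, and the carbon next to it carries the methoxy group through one methylene link. The product `C=CC[N:4]1[CH2:6][C@@H:2](COC)[CH2:9][O:1]1` is a saturated ring made of one oxygen, one nitrogen and three carbons. To get there, C6-C2 forms and O1-C9 forms. C6-N4 drops to a single bond, and C2-C9 drops to a single bond.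

The forecaster reasoned that neither molecule carries a group that would push electrons strongly one way. It reasoned that the pair should therefore react through a saddle point with some unevenness between the two new bonds. The carbon-carbon contact was expected to be the longer of the two, and the oxygen-carbon contact was expected to be somewhat tighter. Both distances were expected to stand well away from their final values. The forecaster judged that a ring closure releasing a good deal of energy should have its saddle point early. For the barrier, the forecaster reasoned from the functional, the gas phase and the position of the ether chain, and it thought a middling value would come out.

Now to the optimised structures, beginning with geometry. At the saddle point the five reacting atoms form a ring, in the endo arrangement, and the vibration that carries the system across it appears as a single imaginary frequency of 406i cm-1. The carbon-carbon contact comes out with C6-C2 at 2.17 Å at the transition state, against C6-C2 at 1.55 Å at the product end of the path. On that distance, the blind forecast of 2.25 Å for C6-C2 at the transition state came out 0.08 Å too long, which counts as a hit. The other new contact is found with O1-C9 at 2.09 Å, and it ends as O1-C9 at 1.43 Å at the product end of the path. The blind forecast of 2.15 Å for O1-C9 at the transition state came out 0.06 Å too long, which counts as a hit.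

Distances tell one part of it; how much bonding is already there is a separate question. A word on definitions: by bond order is meant the Wiberg bond order in the IAO basis, by charge the IAO charge, at B3LYP-D3(BJ)/def2-SVP. With that settled, the bond order of C6-C2 at the transition state, 0.40, and that of O1-C9, 0.38, are about the same. The bonds that give way can be read beside them: the saddle point has a C6-N4 bond order of 1.37 at the transition state and a C2-C9 bond order of 1.50. The bond between nitrogen and oxygen, drawn single on both sides, shows an N4-O1 bond order of 1.22. Averaged over the new pair, the two forming bonds have made 39% of their change in bond order on average. Where the saddle point lies along the way: the blind forecast that the transition state would be early holds: the saddle point is early.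

Whether electrons move from one molecule to the other can be checked too. The calculation finds a net charge of 0.02 e on partner A at the transition state and a net charge of -0.02 e on partner B at the transition state. The frontier orbitals give a gap of 6.1 eV from the HOMO of partner A to the LUMO of partner B at B3LYP-D3(BJ)/def2-SVP and a gap of 6.3 eV from the HOMO of partner B to the LUMO of partner A at B3LYP-D3(BJ)/def2-SVP.

That leaves the energies, and here a convention is needed: energies are given in electronic energy at ωB97X-D/def2-TZVP//B3LYP-D3(BJ)/def2-SVP in the gas phase, unless something else is named, and a barrier is counted from the separated molecules. The ring closure comes with a reaction energy of -33.6 kcal/mol in electronic energy between the separate, relaxed molecules of the two sides at ωB97X-D/def2-TZVP//B3LYP-D3(BJ)/def2-SVP in the gas phase. A chemist who wants to know how much the answer depends on the method can look at a few of them on the same geometry. One functional yields a barrier in electronic energy above the separated molecules at B3LYP/6-31G(d)//B3LYP-D3(BJ)/def2-SVP in the gas phase that comes to 14.2 kcal/mol. Another yields a barrier in electronic energy above the separated molecules at M06-2X/6-31G(d)//B3LYP-D3(BJ)/def2-SVP in the gas phase that comes to 6.0 kcal/mol. A third has a barrier in electronic energy above the separated molecules at PBE0-D3(BJ)/def2-TZVP//B3LYP-D3(BJ)/def2-SVP in the gas phase that comes to 9.2 kcal/mol. The reference method of this text arrives at a barrier in electronic energy above the separated molecules at ωB97X-D/def2-TZVP//B3LYP-D3(BJ)/def2-SVP in the gas phase that comes to 12.9 kcal/mol. As to the height of the climb, the blind forecast of 13.5 kcal/mol for the barrier in electronic energy above the separated molecules at ωB97X-D/def2-TZVP//B3LYP-D3(BJ)/def2-SVP in the gas phase came out 0.6 kcal/mol too high, which counts as a hit.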